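The reactant `C[N:9]1[NH:3][CH:8](O)[CH2:4][CH:7]1N` is a five-membered ring made of N9, N3, C8, C4 and C7. N9 carries a methyl group, N3 a hydrogen, C8 a hydroxyl group and C7 an amino group; C4 is a plain methylene between C8 and C7.

Which bonds have to go if the ring is to come apart into `C/[N:9]=[NH+:3]/[CH-:8]O` and `N[CH:7]=[CH2:4]`? C8-C4 breaks and C7-N9 breaks. That leaves N9, N3 and C8 in one fragment, with the methyl and hydroxyl groups still on its ends, and C7 and C4 in the other, with the amino group on C7.

What do the fragments look like as drawn? C7-C4 rises to a double bond, and so does N9-N3. In the three-atom fragment N3 bears a formal positive charge and C8 a formal negative one.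

How high is the saddle point of this ring cleavage, and how does the answer depend on the level that is asked? A convention comes before any energy: the level is B3LYP-D3(BJ)/def2-SVP in the gas phase and the energies are given in electronic energy, unless something else is named; a barrier is counted from the minimum at the reactant end of the path. The saddle point and the minima on both sides were optimised there, and the other two levels are single points on those structures.

For the climb at the geometry's own level the calculation gives a 54.1 kcal/mol barrier in electronic energy above the minimum at the reactant end of the path at B3LYP-D3(BJ)/def2-SVP in the gas phase. What do the same structures give elsewhere? One single-point evaluation yields a 63.7 kcal/mol barrier in electronic energy above the minimum at the reactant end of the path at M06-2X/def2-TZVP//B3LYP-D3(BJ)/def2-SVP in the gas phase. The other yields a 65.7 kcal/mol barrier in electronic energy above the minimum at the reactant end of the path at ωB97M-V/def2-TZVP//B3LYP-D3(BJ)/def2-SVP in the gas phase.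

Where do the two fragments lie in energy? At the geometry's own level the step has a 42.4 kcal/mol reaction energy in electronic energy between the minima at the two ends of the path at B3LYP-D3(BJ)/def2-SVP in the gas phase. Next stands a 51.4 kcal/mol reaction energy in electronic energy between the minima at the two ends of the path at M06-2X/def2-TZVP//B3LYP-D3(BJ)/def2-SVP in the gas phase. The third value is a 53.4 kcal/mol reaction energy in electronic energy between the minima at the two ends of the path at ωB97M-V/def2-TZVP//B3LYP-D3(BJ)/def2-SVP in the gas phase.

What remains is the distance of each barrier from that of the geometry's own level. In electronic energy in the gas phase, the change from B3LYP-D3(BJ)/def2-SVP to M06-2X/def2-TZVP//B3LYP-D3(BJ)/def2-SVP raises the barrier, counted from the minimum at the reactant end of the path, by 9.6 kcal/mol. In electronic energy in the gas phase, the change from B3LYP-D3(BJ)/def2-SVP to ωB97M-V/def2-TZVP//B3LYP-D3(BJ)/def2-SVP raises the barrier, counted from the minimum at the reactant end of the path, by 11.6 kcal/mol.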